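Student: What happens in `C/[N:4]=[C:2](\N)[O:7][C:8](C)(C)C>>C[N:4]([C:2](N)=[O:7])[C:8](C)(C)C`, and what margin do I keep on the barrier of a further step like it?

Tutor: C8-N4 has to be made and C8-O7 has to be broken. The class of this step gathers steps that start from one molecule, drawn from two public data sets and recomputed at one level, in each of which, as here, a carbon-nitrogen bond forms, a carbon-oxygen bond breaks, a carbon-oxygen single bond becomes a double bond and a carbon-nitrogen double bond becomes a single bond. The class takes in which changing bonds share an atom and leaves out all else in a structure; in size the members go up to 9 non-hydrogen atoms.

Now to the step itself. The starting molecule is a neutral isourea, with no formal charge drawn on any atom. Its central carbon, C2, has three neighbours: an amino group, N4 and O7. C2-N4 is drawn as the double bond and C2-O7 as a single bond. N4 has two neighbours, C2 and a methyl group, and across C2-N4 that methyl group is drawn on the same side as the amino group. O7 links C2 to C8, the central carbon of a tert-butyl group, which carries three methyl groups. The tert-butyl group changes its attachment from O7 to N4, two atoms that both stand on C2. At the saddle point the reacting atoms C2, N4, C8 and O7 form a ring of four atoms. In the same step C2-O7 rises to a double bond and C2-N4 drops to a single bond. The product is a urea: N4 now bears three carbon neighbours, namely C2, the methyl group and the tert-butyl group, and O7 is a carbonyl oxygen bound to C2 alone.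

Measured from the minimum at the reactant end of the path, the two barriers share one level, B3LYP-D3(BJ)/def2-SVP, which also gave geometries and harmonic frequencies; the gas counts as ideal, 1 atm, 298.15 K; in this class one molecule passes through the saddle point. From electronic to Gibbs free energy a barrier adds three changes: zero-point energy, thermal enthalpy, and entropy times minus the temperature. This step's barrier is 50.1 kcal/mol in electronic energy and 47.7 kcal/mol in free energy: a correction of -2.4 kcal/mol. The entropy term alone comes to -0.5 kcal/mol: a single molecule keeps its translation and nearly all its rotation on the way to the saddle point. Over 46 counted steps of the class: a median correction of -1.9 kcal/mol, -3.6 kcal/mol to -0.4 kcal/mol for four in five; this step's correction lies inside that range. With 1.9 kcal/mol taken off, the electronic barrier met the barrier in free energy within 1.7 kcal/mol in at least four of five counted steps; the same serves for a further step of the class. 50.1 kcal/mol less 1.9 kcal/mol leaves 48.2 kcal/mol; computed: 47.7 kcal/mol; the gap, 0.5 kcal/mol, lies inside the margin.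

How often such an estimate holds was counted on some computed cases of the class; for further cases it may hold less often.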